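`COC(=O)[C:9]#[N+:6][O-:1].COC(=O)[C:2](C1CC1)=[O:8]`

Student: When these two molecules react, which bonds change, where does the transition state lie on the path, and how high is it?

Tutor: The bonds to name are C9-O8 and O1-C2, the two that form in `COC(=O)[C:9]#[N+:6][O-:1].COC(=O)[C:2](C1CC1)=[O:8]>>COC(=O)[C:9]1=[N:6][O:1][C@@:2](C(=O)OC)(C2CC2)[O:8]1`. The drawing shows no bond that breaks completely: C9-N6 drops to a double bond and O8-C2 drops to a single bond. Read the left side with care. One partner has C9 carrying an ester group and triple-bonded to N6, and N6 carries O1; N6 has the positive formal charge and O1 the negative one. In the other partner, C2 is a carbonyl carbon: it is double-bonded to O8 and carries a cyclopropyl group and a further ester group. On the right side, C9, N6, O1, C2 and O8 stand in one five-membered ring. Read it round: C9 to N6, N6 to O1, O1 to C2, C2 to O8, and O8 back to C9. Both ring oxygens are then bonded to C2, and C2 carries four different groups: O1, O8, the ester group and the cyclopropyl group.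

The step drawn here, read from left to right, is a 1,3-dipolar cycloaddition of a nitrile oxide to a carbonyl group.

Two conventions come next, so that every number can be read. Energies are given in electronic energy at B3LYP-D3(BJ)/def2-SVP in the gas phase and a barrier is counted from the complex of the two partners, unless something else is named. By bond order is meant the Wiberg bond order in the IAO basis.

Now follow the path. The atoms to watch are C9 with O8 and O1 with C2, the pairs that the new bonds join. The point at 3% of the stretch of the path in which the bonds change has an electronic energy at B3LYP-D3(BJ)/def2-SVP in the gas phase of 11.2 kcal/mol above the complex of the two partners, with 2.29 Å for C9-O8 (bond order 0.06), 2.58 Å for O1-C2 (0.05).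

Where does the transition state lie? The transition state lies at 37% of the stretch of the path in which the bonds change. How far have the two forming bonds changed by then? The two forming bonds have made 29% of their change in bond order at the transition state, on average: by that measure (under 40% early, over 60% late) it is early; where it lies on the way, in per cent of the stretch, is another measure. How high is it? The calculation finds an 18.7 kcal/mol barrier at B3LYP-D3(BJ)/def2-SVP in the gas phase, in electronic energy, above the complex of the two partners. Beside it stands a 19.5 kcal/mol barrier at ωB97M-V/def2-TZVP//B3LYP-D3(BJ)/def2-SVP in the gas phase, in electronic energy, above the complex of the two partners. The path runs in one stage.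

Now return to C9 with O8 and to O1 with C2, near the close of the stretch in which the bonds change. The point at 99% of the stretch of the path in which the bonds change has an electronic energy at B3LYP-D3(BJ)/def2-SVP in the gas phase of 12.9 kcal/mol below the complex of the two partners, with 1.38 Å for C9-O8 (bond order 1.01), 1.56 Å for O1-C2 (0.82). At 99% of that stretch the path is not yet at its end: the energy there lies 4.5 kcal/mol above the minimum at the product end of the path. The step has a reaction energy of -17.4 kcal/mol at B3LYP-D3(BJ)/def2-SVP in the gas phase, in electronic energy, between the minima at the two ends of the path. With the geometries unchanged, a better level, ωB97M-V/def2-TZVP, gives this step a reaction energy of -28.6 kcal/mol.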